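`N#CC[N:3]=[N+:2]=[N-:8].CCO[CH:1]=[C:7](C)C`

Begin with the ring of five atoms in which the bonds change. Three of them are the nitrogens of the azide, N3, N2 and N8, and two are the carbons of the alkene, C1 and C7. Here is the reaction as drawn: `N#CC[N:3]=[N+:2]=[N-:8].CCO[CH:1]=[C:7](C)C>>CCO[C@@H:1]1[N:3](CC#N)[N:2]=[N:8][C:7]1(C)C`. As drawn, from left to right, this step is a 1,3-dipolar cycloaddition of an azide to an alkene.

Read the two molecules atom by atom, as you would at the board. In the azide, N3 carries a methylene group, and that methylene carries the cyano group. N2 is the middle nitrogen and bears the formal plus charge, while N8 is the end nitrogen and bears the formal minus charge. In the alkene, C1 carries the ethoxy group and one hydrogen, and C7 carries two methyl groups. Now read the other side of the arrow. The product holds a ring of five atoms. Two bonds form: N3-C1 joins the carbon with the ethoxy group to the nitrogen with the methylene group, and N8-C7 joins the end nitrogen to the carbon with the two methyl groups. C1-C7 drops to a single bond, and so does N3-N2.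

You need some ground rules for what comes next. Unless something else is named, barriers are counted from the complex of the two partners and given in electronic energy, in the gas phase, at B3LYP-D3(BJ)/def2-SVP. By bond order is meant the Wiberg bond order in the IAO basis, by charge the IAO charge.

Now follow the path, and watch the distance from N3 to C1 and the distance from N8 to C7. The point at 2% of the stretch of the path in which the bonds change has an electronic energy at B3LYP-D3(BJ)/def2-SVP in the gas phase of 14.1 kcal/mol above the complex of the two partners, with 2.67 Å for N3-C1 (bond order 0.04), 2.56 Å for N8-C7 (0.07).

How high is the climb? The calculation finds a 19.6 kcal/mol barrier at B3LYP-D3(BJ)/def2-SVP in the gas phase, in electronic energy, above the complex of the two partners, and right beside it stands a 23.8 kcal/mol barrier at ωB97M-V/def2-TZVP//B3LYP-D3(BJ)/def2-SVP in the gas phase, in electronic energy, above the complex of the two partners.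

Where does the transition state lie? The transition state lies at 39% of the stretch of the path in which the bonds change.

How far have N3-C1 and N8-C7 come at that point? The two forming bonds have made 34% of their change in bond order at the transition state, on average: by that measure (under 40% early, over 60% late) it is early; where it lies on the way, in per cent of the stretch, is another measure.

And which of the two has come further? N8-C7 is further along than N3-C1 at the transition state.

Do the two new bonds change together or one after the other? Along the path N3-C1 lags behind N8-C7. N8-C7 has made half of its change by 41% of the stretch of the path in which the bonds change, and N3-C1 has made half of its change by 68% of that stretch. Along the path the bonds change in one stage.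

Go on along the path and keep your eye on N3-C1 and N8-C7. The point at 97% of the stretch of the path in which the bonds change has an electronic energy at B3LYP-D3(BJ)/def2-SVP in the gas phase of 5.9 kcal/mol below the complex of the two partners, with 1.63 Å for N3-C1 (bond order 0.84), 1.50 Å for N8-C7 (0.95). From the point at 97% of that stretch the energy has 17.6 kcal/mol yet to fall to the minimum at the product end of the path. The step as drawn has a -23.5 kcal/mol reaction energy at B3LYP-D3(BJ)/def2-SVP in the gas phase, in electronic energy, between the minima at the two ends of the path.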